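I start with what is drawn. The reactant is `[H]/[N:9]=[CH:7]/OC[CH:4]=[O:8]`. C4 is an aldehyde carbon. It bears H4 and the double bond to O8, and it sits next to a methylene group. That methylene group hangs on an ether oxygen, and the ether oxygen is bonded to C7. C7 is doubly bonded to N9, which carries one hydrogen. The chain is open.

Now the product, `C1[O+]=[CH:7][NH:9][C-:4]1[OH:8]`. It is a five-membered ring. The ring oxygen is drawn with a positive formal charge and a double bond to C7. C4 is drawn with a negative formal charge and bears a hydroxyl group. I list what has to happen. N9-C4 forms, and that new bond makes the ring. O8-H4 forms. C4-H4 breaks. The hydrogen moves from the carbon to the neighbouring oxygen. N9-C7 drops to a single bond. C4-O8 drops to a single bond.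

What would one say from the structures alone? The forecaster reasoned that the nitrogen lone pair should attack the carbonyl carbon at the outset. It reasoned that negative charge would then gather on O8 as the ring bond develops. Only then, the forecaster thought, would it make sense for H4 to move over to O8. The forecaster pictured a single transition state but a path that would show two stages, ring closure and then hydrogen transfer. The forecaster judged the charge-separated product to be costly, so it expected a transition state that would sit late. The forecaster argued that a hydrogen shift from carbon to a neighbouring oxygen should be expensive, and that the charge separation would add to the cost.

Now I walk the path. Two conventions come in here, and I commit to them. For the energies, barriers are counted from the minimum at the reactant end of the path; unless something else is named they are given in electronic energy, in the gas phase, at B3LYP-D3(BJ)/def2-SVP. For the bonds, bond orders are Wiberg bond orders in the IAO basis.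

I stop in the middle of the stretch and look at the ring bond and at the hydrogen. The calculation finds that at 51% of the stretch of the path in which the bonds change the electronic energy at B3LYP-D3(BJ)/def2-SVP in the gas phase is 28.5 kcal/mol above the minimum at the reactant end of the path, with N9-C4 at 1.58 Å (bond order 0.66), O8-H4 at 2.00 Å (0.08), C4-H4 at 1.14 Å (0.87).

Which bond is the one in motion? N9-C4 reaches half of its change at 43% of the stretch of the path in which the bonds change. For the bond to the hydrogen that leaves the carbon, C4-H4 reaches half of its change at 85% of that stretch. As to the sequence, the blind forecast that N9-C4 would change before O8-H4 along the path holds: along the path O8-H4 lags behind N9-C4.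

Next I look at H4 itself, where it stands between C4 and O8. I go on to the top of the profile. There, at 83% of the stretch of the path in which the bonds change the electronic energy at B3LYP-D3(BJ)/def2-SVP in the gas phase is 85.3 kcal/mol above the minimum at the reactant end of the path, with N9-C4 at 1.44 Å (bond order 0.98), O8-H4 at 1.24 Å (0.32), C4-H4 at 1.23 Å (0.53).

That point is the saddle point. On its position among the bond changes: the blind forecast that the transition state would be late does not hold: judged by how far the bond changes have come, the transition state is central. The forecast that the path would run in two stages does not hold: the path runs in one stage.

How high is the climb? The path's own top corresponds to a barrier in electronic energy above the minimum at the reactant end of the path at B3LYP-D3(BJ)/def2-SVP in the gas phase that comes to 85.3 kcal/mol. A single-point energy on the same geometries yields a barrier in electronic energy above the minimum at the reactant end of the path at ωB97M-V/def2-TZVP//B3LYP-D3(BJ)/def2-SVP in the gas phase that comes to 86.7 kcal/mol. For the height, the blind forecast of 45.0 kcal/mol for the barrier in electronic energy above the minimum at the reactant end of the path at B3LYP-D3(BJ)/def2-SVP in the gas phase was 40.3 kcal/mol too low.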